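Student: How high is the barrier when these two molecules close to the pyrazole, and what does the transition state look like?

Tutor: Let me begin with what a forecaster who saw only the drawn structures made of them. The forecaster thought of a three-atom unit closing across a triple bond in one event. It reasoned that no bond would have to break on the way. From that the forecaster concluded that a great deal of energy should be released, and that the saddle point should therefore come early, with both new contacts still long. The forecaster argued that the carbon end of the three-atom unit should be its more nucleophilic terminus. It reasoned that the unsubstituted alkyne carbon should be the more open and more electrophilic end of the triple bond, though it was probably mistaken about the polarity, since in a propargylsilane that carbon is normally the nucleophilic end. The contact between those two carbons was therefore expected to be the shorter of the two at the saddle point. The nitrogen end was thought to be the poorer donor, and it would have to approach the alkyne carbon that carries the silyl-bearing methylene group, so the forecaster expected that contact to be the longer one. For the energy, the forecaster assumed that the three-atom unit should bend at small cost and that a terminal alkyne should be an easy partner. The silyl-bearing group was expected to add only slightly to the climb.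

Now the structures themselves, with their labels. For the names, partner A is `[CH:1]#[N+:2][NH-:5]`, which bears C1, N2 and N5, and partner B is `[CH:9]#[C:8]C[Si](C)(C)C`, which bears C8 and C9. In the drawing, C1-C9 forms and N5-C8 forms, so a five-membered ring closes, and the product is `C[Si](C)(C)C[c:8]1[cH:9][cH:1][n:2][nH:5]1`, with the silyl-bearing methylene group on C8 next to the nitrogen that keeps its hydrogen, N5. At the transition state the reacting atoms C1, N2, N5, C8 and C9 form a ring of five atoms.

Take the carbon-carbon contact to start with. The optimised saddle point has C1-C9 at 2.26 Å at the transition state, against C1-C9 at 1.42 Å at the product end of the path. On this distance, the blind forecast of 2.20 Å for C1-C9 at the transition state came out 0.06 Å too short, which counts as a hit. Turn then to the nitrogen end, where the same structure shows N5-C8 at 2.58 Å, while the finished ring has N5-C8 at 1.36 Å at the product end of the path. The blind forecast of 2.50 Å for N5-C8 at the transition state came out 0.08 Å too short, which counts as a hit.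

Lengths are one way to look at the saddle point, and bond orders are another. A word on terms is needed here: by bond order is meant the Wiberg bond order in the IAO basis, by charge the IAO charge, at B3LYP-D3(BJ)/def2-SVP. In the calculation, C1-C9 has covered 18% of the way to its product bond order at the transition state, and N5-C8 has covered 12% of the way to its product bond order. The imaginary mode gives a further view of the same two contacts: of the stretching of the two forming bonds in the imaginary mode, C1-C9 makes up 77%. As for the course of the whole path, the path has a single stage, and along the path C1-C9 changes before N5-C8. Where the saddle point lies along that path is the next question, and the blind forecast that the transition state would be early holds: the transition state is early.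

That leaves your question about the height. A convention comes before any energy: barriers are counted from the complex of the two partners; unless something else is named they are given in electronic energy, in the gas phase, at ωB97M-V/def2-TZVP//B3LYP-D3(BJ)/def2-SVP. It helps to see the cost of bringing each partner into its saddle-point shape, and here the 10.3 kcal/mol of electronic energy to distort partner A, the 7.4 kcal/mol of electronic energy to distort partner B and the electronic interaction energy of -11.5 kcal/mol between them add up to the barrier of 6.2 kcal/mol in electronic energy above the separated molecules at B3LYP-D3(BJ)/def2-SVP in the gas phase. Between the two ends of the path the calculation finds a reaction energy of -105.3 kcal/mol in electronic energy between the minima at the two ends of the path at ωB97M-V/def2-TZVP//B3LYP-D3(BJ)/def2-SVP in the gas phase. The climb itself comes out as a barrier of 15.2 kcal/mol in electronic energy above the complex of the two partners at ωB97M-V/def2-TZVP//B3LYP-D3(BJ)/def2-SVP in the gas phase. Set against that number, the blind forecast of 13.0 kcal/mol for the barrier in electronic energy above the complex of the two partners at ωB97M-V/def2-TZVP//B3LYP-D3(BJ)/def2-SVP in the gas phase came out 2.2 kcal/mol too low.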